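`C1N[C@H]1[C:7](=[O:10])[C:2]#[CH:12]>>C1N[C@H]1[C+:7]([OH:10])[C:2]#[C-:12]` and `C[C:6]([C:13](O)=[CH2:9])=[C:1](N)N>>C[C@:6]12[CH2:9][C:13]1(O)[C:1]2(N)N` are the two reactions I have to work through. Between the hydrogen shift from carbon to oxygen in the alkynyl ketone and the closure of the diene to a bicycle, how far does the gap between the two barriers move on the way from electronic energy to free energy?

I take the first reaction and read its starting molecule. `C1N[C@H]1[C:7](=[O:10])[C:2]#[CH:12]` is a ketone. The carbonyl carbon is C7 and its oxygen is O10. On one side C7 carries an aziridine, a ring of three atoms with one nitrogen in it. The ring carbon joined to C7 is a stereocentre. On the other side C7 carries a terminal alkyne. C2 is joined to C12 by a triple bond, and C12 ends in H12. I count the bonds to hydrogen off the drawing. One on the alkyne end, one on the ring stereocentre, two on the ring methylene, one on the nitrogen. Five.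

Now what changes. C12-H12 breaks. O10-H12 forms. The hydrogen leaves the alkyne end and lands on the carbonyl oxygen. O10-C7 drops to a single bond. The oxygen belongs to a hydroxyl group in the product. The product is `C1N[C@H]1[C+:7]([OH:10])[C:2]#[C-:12]`. Its drawing puts a positive formal charge on C7 and a negative one on C12. C12 is now a bare carbon at the end of the chain. The link from C2 to C12 is still drawn triple. The aziridine is untouched, stereocentre and all. On the way over, the reacting atoms O10, C7, C2, C12 and H12 form a ring of five atoms. One bond forms and one breaks. I commit to that reading: a hydrogen goes from carbon to oxygen inside one molecule, and nothing leaves.

On to the second reaction. `C[C:6]([C:13](O)=[CH2:9])=[C:1](N)N` is a diene. C9 is a methylene end, doubly bonded to C13, and C13 bears a hydroxyl group. C13 is joined to C6, which bears a methyl group. C6 is doubly bonded to C1, and C1 bears two amino groups. I count the bonds to hydrogen again. Two on the methylene end, one on the hydroxyl group, three on the methyl group, four on the two amino groups. Ten.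

Now the changes. C1-C13 forms. C6-C9 forms. C1-C6 drops to a single bond. C13-C9 drops to a single bond. Each new bond joins an end of the diene to the inner carbon of the other double bond. The product is `C[C@:6]12[CH2:9][C:13]1(O)[C:1]2(N)N`. It has two rings of three atoms, one of C6, C9 and C13, the other of C6, C13 and C1. They share the edge between C6 and C13. C6 is drawn as a stereocentre. Every carbon of the old diene now has four single bonds. At the saddle point the reacting atoms C1, C6, C13 and C9 form a ring of four atoms. Two bonds form and none breaks. All ten bonds to hydrogen stand in the product where they stood at the start.

I put the drawings side by side. Both reactions stay inside one molecule. Both end with a hydroxyl group. In the first reaction it is made on the way, in the second it is there from the start. The first reaction keeps the three-membered ring it has, the second builds two new ones. The first reaction ends with two formal charges in its drawing, the second with none. The first reaction has its stereocentre from the start, the second gets one. The first reaction moves a hydrogen, the second joins carbon to carbon.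

Reading the changing bonds of both drawings side by side, one or more of the bonds that form or break in the first reaction end at a hydrogen atom, in the second reaction none does; both start from one molecule and end as one.

Each barrier is counted from the minimum at the reactant end of the path; all stand at ωB97M-V/def2-TZVP on geometries from B3LYP-D3(BJ)/def2-SVP in the gas phase. Temperature 298.15 K; zero-point and thermal terms from a frequency calculation at B3LYP-D3(BJ)/def2-SVP. I take the hydrogen shift, then the ring closure.

From electronic energy to free energy, the first reaction's barrier in kcal/mol reads 78.8 (electronic energy), 75.1 (zero-point energy added), 75.1 (enthalpy), 75.0 (free energy, harmonic, 1 atm), 75.0 (free energy, low modes after Grimme, 1 M). The second reaction's barrier in kcal/mol: electronic energy 81.9; with zero-point energy 79.2; enthalpy 79.4; free energy (harmonic, 1 atm) 79.2; free energy (low modes after Grimme, 1 M) 79.0.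

Each drawing has a single molecule on its left. Moving the standard state from 1 atm to 1 M leaves both free-energy barriers as they are: in each reaction one species goes in and one saddle point comes out. Apart from the standard state, the last step moves the first reaction's barrier by 0.0 and the second's by -0.2 kcal/mol: the low modes' treatment after Grimme.

For the hydrogen shift and the ring closure, zero-point energy shifts the first reaction's barrier by -3.7 and the second reaction's by -2.7 kcal/mol; 1.0 kcal/mol lies between the two steps, and the lower one is the first reaction's. C12-H12 breaks, and it is a bond to hydrogen. Counting off the two drawings, five bonds to hydrogen and ten, the first reaction has five modes above 2,500 cm-1 in the reactant and four at the saddle point; the second has ten and ten; in both the first count equals the number of bonds to hydrogen atoms; the first reaction has one such mode fewer at its saddle point and one bond to hydrogen that breaks, C12-H12; the second reaction has none fewer and none that breaks. Sorting the bonds to hydrogen from everything else in each molecule, of the two zero-point steps the modes above 2,500 cm-1 give -4.9 in the first reaction and -0.5 kcal/mol in the second, 4.4 kcal/mol apart, the lower in the first reaction; all other modes together give +1.2 in the first and -2.2 kcal/mol in the second. My pair puts a hydrogen shift beside a closure of carbon to carbon, and in this pair, as in 79 of 100 of its kind, the lower zero-point step is that of the reaction with a hydrogen among the atoms whose bonds form or break. In the first reaction the bond to hydrogen that is being broken has lost its stiff stretch at the saddle point: that motion has become the way over the barrier; half a quantum of a stretch near 3,000 cm-1, some 4 kcal/mol, is no longer there to be paid. Next, the hydrogen shift from the alkyne carbon to the carbonyl oxygen: -3.7 kcal/mol is the first reaction's zero-point step; the 345 reactions from one molecule, where a hydrogen goes from carbon to oxygen, have a median of -4.1, with the first tenth at -5.2 and the last at -2.9 kcal/mol: it lies between the two tenths. For the diene that closes through a ring of four, -2.7 kcal/mol is the second reaction's zero-point step; the 2,894 reactions from one molecule with no hydrogen among the atoms whose bonds form or break, whose changing bonds close a ring of four, have a median of -1.9, with the first tenth at -3.3 and the last at -0.8 kcal/mol: it lies between the two tenths. And the question I opened with, hydrogen shift against ring closure: counted as the first reaction's barrier less the second's, the gap is -3.1 kcal/mol in electronic energy and -4.0 kcal/mol in free energy (low modes after Grimme, 1 M): it has moved by no more than 1.0 kcal/mol.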